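`CCO[C:2]1=[C:6](C)[C@H:1]2CC[C@@H:7]1[C:4]2=[O:3]>>CCO[C:2]1=[CH:7]CC[CH:1]=[C:6]1C.[C-:4]#[O+:3]`

`CC(=O)[C:2]1=[C:6](C)[C@@H:1]2CC[C@H:7]1[C:4]2=[O:3]>>CC(=O)[C:2]1=[CH:7]CC[CH:1]=[C:6]1C.[C-:4]#[O+:3]`

One class holds both reactions shown: taken from left to right as drawn, either one is a cheletropic loss of carbon monoxide from a cyclic ketone to a diene.

Both reactions share one frame and one change of bonds. The left-hand side of each is a single bicyclic ketone: a six-membered carbon ring spanned by a one-carbon bridge that carries the carbonyl group. The bridge atom is C4, double-bonded to O3 and bonded to the ring atoms C1 and C7, which are also linked through C6 and C2, the two atoms of the ring double bond. The right-hand side of each holds two molecules: a cyclic diene and carbon monoxide, the latter made up of C4 and O3. The bonds C1-C4 and C7-C4 are gone. C1-C6 rises to a double bond, and so does C2-C7, while C6-C2 drops to a single bond. C4-O3, double on the left-hand side, is triple on the right-hand side. The one group that is changed stands on C2: in the ethoxy member an ethoxy group, bonded through its oxygen; in the acetyl member an acetyl group, bonded through its carbonyl carbon. On each side the group sits on an atom whose bonds change: on the left-hand side C2 is double-bonded to C6 and neighbours C7; on the right-hand side it is double-bonded to C7 and neighbours C6.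

The structures of reactants and products were optimised once, at B3LYP-D3(BJ)/def2-SVP, and both levels use them; which member has the lower, that is the more negative, reaction energy is said only for differences above 1.0 kcal/mol; the reaction energies compared are electronic ones, for the gas phase; either member's reaction energy is a difference between the separate, relaxed molecules of the two sides: right-hand side less left-hand side. Taken at B3LYP/def2-SVP, the reaction energy is 3.8 kcal/mol in the ethoxy member's case and 10.4 kcal/mol in the acetyl member's; the difference comes to 6.6 kcal/mol, and the lower value belongs to the ethoxy member. The ethoxy member's reaction energy at B3LYP-D3(BJ)/def2-SVP amounts to 8.7 kcal/mol, the acetyl member's to 14.6 kcal/mol; the two differ by 5.9 kcal/mol, with the ethoxy member the lower. The difference, the acetyl member's reaction energy less the ethoxy member's, is what a formal exchange would cost or give: the acetyl member's reaction forwards together with the ethoxy member's backwards. Putting B3LYP-D3(BJ)/def2-SVP in place of B3LYP/def2-SVP shifts the ethoxy member's reaction energy by +4.9 kcal/mol and the acetyl member's by +4.2 kcal/mol; the difference was +6.6 kcal/mol and becomes +5.9 kcal/mol: a change of 0.7 kcal/mol. Within the class (320 counted pairs from 264 reactions), one reaction energy shifts by 3.9 kcal/mol and a pair's difference by 0.2 kcal/mol (median sizes); in eight pairs out of ten the difference changes by 0.4 kcal/mol at most; ranking is possible at B3LYP/def2-SVP for 192 pairs: at B3LYP-D3(BJ)/def2-SVP the ranking comes out the same in 178, opposite in none, too close to call in 14; this pair was itself counted for the class. For a pair of the class that was not counted, take the difference as it stands at B3LYP/def2-SVP and use that value at B3LYP-D3(BJ)/def2-SVP: eight pairs out of ten stay within 0.4 kcal/mol; in 178 of the 192 ranked pairs the lower member stays the same; single reaction energies are shifted at least twice as much, 3.9 kcal/mol against 0.2 kcal/mol in the median; whether either level is right in itself, these counts do not say. Carried over unchanged, this pair's difference would be off by 0.7 kcal/mol, outside the 0.4 kcal/mol allowed; the ethoxy member stays the lower member, at B3LYP/def2-SVP and at B3LYP-D3(BJ)/def2-SVP.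

How often such an estimate holds was counted on some computed cases of the class; for further cases it may hold less often.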